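The forecaster could see the structures, the bonds that change, the level and the medium, and it could see no number of the calculation. The step as drawn is `O[C:6](=[C:8]=[NH:9])[NH2:5]>>[H]/[N:5]=[C:6](\O)[C:8]#[N:9].[H][H]`.

What stands on each side? On the left there is one molecule. C6 bears a hydroxy group and the amino nitrogen N5, and a cumulated double bond joins it to C8, which is doubly bonded to N9. N5 carries two hydrogens, one of them H5, and N9 carries H9. On the right stand a hydrogen molecule and a chain in which the carbon with the hydroxy group holds the cyano group.

Which bonds change? N5-H5 and N9-H9 break, and H9-H5 forms. C6-N5 rises to a double bond, C6-C8 drops to a single bond and C8-N9 rises to a triple bond. The reacting atoms N5, C6, C8, N9, H5 and H9 make up a ring of six atoms at the transition state.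

What would such a step cost? The forecaster pictured a closed loop of electrons through that ring. It concluded that this would be a thermally allowed pericyclic elimination of dihydrogen. The forecaster reasoned that nothing would catalyze the step. It argued that the strong new hydrogen-hydrogen bond would have to be made from two strong nitrogen-hydrogen bonds. The hydroxy group on C6 should help a little. The forecaster judged the barrier by analogy with unimolecular hydrogen eliminations through a single cyclic transition state.

What would the transition state look like? The forecaster reasoned that the tight cyclic array would bring the two hydrogens close to their final separation. It expected H9-H5 to be still stretched beyond the final bond and N5-H5 to be clearly lengthened. It thought both bonds would be evenly balanced between made and broken. It concluded that the transition state would sit in the middle of the path.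

Now the energies. What follows is electronic energy at ωB97M-V/def2-TZVP on geometries from B3LYP-D3(BJ)/def2-SVP in the gas phase wherever nothing else is named, with each barrier counted from the minimum at the reactant end of the path. In the calculation, the path runs in one stage.

How high is the climb? Computed on one set of geometries, with the saddle point and the minima on both sides kept as optimised at B3LYP-D3(BJ)/def2-SVP, the barrier in electronic energy above the minimum at the reactant end of the path in the gas phase comes to 52.3 kcal/mol at B3LYP-D3(BJ)/def2-SVP, 60.1 kcal/mol at M06-2X/def2-TZVP and 58.3 kcal/mol at ωB97M-V/def2-TZVP. The blind forecast of 65.0 kcal/mol for the barrier in electronic energy above the minimum at the reactant end of the path at ωB97M-V/def2-TZVP//B3LYP-D3(BJ)/def2-SVP in the gas phase came out 6.7 kcal/mol too high. The balance of the step is a reaction energy in electronic energy between the minima at the two ends of the path at ωB97M-V/def2-TZVP//B3LYP-D3(BJ)/def2-SVP in the gas phase that comes to -0.9 kcal/mol.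

What of the new bond between the hydrogens? Dihydrogen itself has H9-H5 measuring 0.76 Å at the product end of the path. The optimised saddle point has H9-H5 measuring 1.08 Å at the transition state. The forecast of 1.02 Å for H9-H5 came out 0.06 Å too short, which counts as a hit.

And the two bonds that break? On the amino side the reactant has N5-H5 measuring 1.02 Å at the reactant end of the path, and the optimised saddle point has N5-H5 measuring 1.30 Å at the transition state. The forecast of 1.35 Å for N5-H5 came out 0.05 Å too long, which counts as a hit. On the side of N9 the reactant has N9-H9 measuring 1.03 Å at the reactant end of the path, and the saddle point has N9-H9 measuring 1.36 Å at the transition state. N5-H5 at the transition state, 1.30 Å, is shorter than N9-H9, 1.36 Å.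

How are the electrons shared out at that point? Bond orders are Wiberg bond orders in the IAO basis and charges are IAO charges, at B3LYP-D3(BJ)/def2-SVP. The three bonds that form or break show H9-H5 with a bond order of 0.35 at the transition state, N5-H5 with a bond order of 0.47 and N9-H9 with a bond order of 0.49. The bond order of N5-H5 at the transition state, 0.47, and that of N9-H9, 0.49, are about the same. The heavy-atom skeleton shows C6-N5 with a bond order of 1.58 at the transition state, C6-C8 with a bond order of 1.12 and C8-N9 with a bond order of 2.34.

What do the two hydrogens carry? The reactant has 0.25 e on H9 at the reactant end of the path and 0.26 e on H5. The saddle point has -0.01 e on H9 at the transition state and 0.12 e on H5.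

Where on the path does the saddle point stand? H9-H5 stands at 36% of its change in bond order, N5-H5 stands at 50% of its change in bond order, and N9-H9 stands at 45% of its change in bond order. The three forming and breaking bonds have made 43% of their change in bond order on average. The blind forecast that the transition state would be central holds: this is a central transition state.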